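`C[CH:9](C)[CH3:5].N/[CH:1]=[CH:3]/N`

The bonds to sort out are H9-C3, H5-C1, C9-H9 and C5-H5, in this step: `C[CH:9](C)[CH3:5].N/[CH:1]=[CH:3]/N>>C[C:9](C)=[CH2:5].N[CH2:1][CH2:3]N`. Steps of two public data sets, computed anew, with the same pattern of forming, breaking and order-changing bonds between the same elements make up its class.

Isobutane stands on the left. C9 is its tertiary carbon, carrying H9, two unlabelled methyl groups and C5, and C5 is itself a methyl carbon, carrying H5 and two further hydrogens. The other molecule is ethene with an amino group on each carbon, trans across the double bond as drawn: C1 and C3 each carry one amino nitrogen and one hydrogen, and the double bond joins them. Nothing else is drawn in the reaction, and no atom carries a formal charge.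

Four bonds to hydrogen are in play, two forming and two breaking. C9-H9 breaks and H9-C3 forms, so H9 passes from the tertiary carbon of the alkane to one alkene carbon. C5-H5 breaks and H5-C1 forms, so H5 passes from the neighbouring methyl carbon to the other alkene carbon. The two hydrogens that leave sit on adjacent carbons, and the two carbons that receive them are adjacent too. The carbon skeletons stay apart: no carbon-carbon bond forms between the two molecules, and both nitrogens keep their bonds. C9-C5 rises to a double bond, and C3-C1 drops to a single bond. At the saddle point the reacting atoms form a ring of six: C9, H9, C3, C1, H5 and C5. New on the right are the carbon-carbon double bond of isobutene and the saturated backbone of ethylenediamine, where C1 and C3 now each bear two hydrogens and one amino group.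

On geometries from B3LYP-D3(BJ)/def2-SVP throughout: electronic energies in the gas phase, with barriers from the separated molecules. -6.3 kcal/mol: by so much this step's barrier moves from B3LYP/def2-SVP, 55.5 kcal/mol, to B3LYP-D3(BJ)/def2-SVP, 49.2 kcal/mol. Of its class 71 steps are computed alike: for them that move has a median of -5.7 kcal/mol, and eight of ten lie between -6.9 kcal/mol and -4.7 kcal/mol: this step lies inside that span. The barrier at B3LYP/def2-SVP with the class's median added came within 1.2 kcal/mol of the barrier at B3LYP-D3(BJ)/def2-SVP in eight of ten or more of these steps: allow for as much on a next step of the class. On this step itself 55.5 kcal/mol with the median added gives 49.8 kcal/mol, 0.6 kcal/mol from the 49.2 kcal/mol at B3LYP-D3(BJ)/def2-SVP: within that allowance; taken as it is, the barrier at B3LYP/def2-SVP misses that at B3LYP-D3(BJ)/def2-SVP by 6.3 kcal/mol; this step is one of the 71 steps counted.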